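The forecaster's first thought on seeing `Clc1ccc([S@+:1]([CH2-:8])[CH2:4][CH3:6])cc1>>Clc1ccc([S:1][CH3:8])cc1.[CH2:4]=[CH2:6]` was that the carbanion C8 should reach across to H6 on C6. The step drawn here, read from left to right, is an alpha',beta elimination of a free sulfonium ylide over five centres, the ylide carbon taking the beta hydrogen, giving an alkene and a sulfide. Read the drawing with me. S1 carries the chlorine-bearing ring, the carbanion C8 and an ethyl chain attached through C4, and C6 at the end of that chain holds H6. In the drawing H6-C8 forms, while H6-C6 and C4-S1 break. What remains is the sulfide `CSc1ccc(Cl)cc1` and the alkene `C=C`.

So how high should the climb be, and what should its summit look like? Follow the forecaster. It reasoned that the ethyl chain would offer only unactivated hydrogens, so that the hydrogen transfer would carry most of the work. The forecaster reasoned that the chlorine-bearing ring would ease C4-S1 cleavage and temper the basicity of C8. The forecaster judged the ylide to be a high-energy, charge-separated species. The step to two neutral products should be strongly exothermic. The forecaster reasoned that this would pull the saddle point somewhat toward the reactant side. The cyclic path should force a bent hydrogen transfer, and that bend should cost energy beyond a free carbanion abstraction. The forecaster expected C4-S1 cleavage to trail the hydrogen motion. It concluded that these costs would stand against the basicity of the ylide carbon and fix the barrier. At the summit the hydrogen should stand roughly midway between C6 and C8 and still closer to C6. C4-S1 should be lengthened but unbroken, and the transition state as a whole should be central.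

Now to the calculation. For everything on energy, here the level is ωB97M-V/def2-TZVP//B3LYP-D3(BJ)/def2-SVP in the gas phase, energies are told in electronic energy and a barrier is measured from the reactant at its lowest located minimum, save where something else is named. Take the whole step to begin with. The calculation sets it at a -26.5 kcal/mol reaction energy at ωB97M-V/def2-TZVP//B3LYP-D3(BJ)/def2-SVP in the gas phase, in electronic energy, between the separate, relaxed molecules of the two sides. And how high is the climb on the way? It comes out at a 20.5 kcal/mol barrier at ωB97M-V/def2-TZVP//B3LYP-D3(BJ)/def2-SVP in the gas phase, in electronic energy, above the reactant at its lowest located minimum. The blind forecast of 22.0 kcal/mol for the barrier in electronic energy above the reactant at its lowest located minimum at ωB97M-V/def2-TZVP//B3LYP-D3(BJ)/def2-SVP in the gas phase proved 1.5 kcal/mol too high, which counts as a hit.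

What does the saddle point look like, then? The optimised structure has a single imaginary frequency of 444i cm-1. Begin with the hydrogen on its old carbon. The path starts at an H6-C6 distance of 1.10 Å at the reactant end of the path and comes to an H6-C6 distance of 1.21 Å at the transition state. The forecast of 1.32 Å for H6-C6 proved 0.11 Å too long. Turn now to the carbon receiving the hydrogen, where the structure has an H6-C8 distance of 1.73 Å. The forecast of 1.50 Å for H6-C8 proved 0.23 Å too short. The same pair of atoms ends at an H6-C8 distance of 1.10 Å at the product end of the path. And the bond to sulfur? Along the path you go from a C4-S1 distance of 1.86 Å at the reactant end of the path to a C4-S1 distance of 2.30 Å at the transition state.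

Distances alone leave one question open, so we need two more measures, and for these charges are IAO charges and bond orders are Wiberg bond orders in the IAO basis, at B3LYP-D3(BJ)/def2-SVP. How far has each bond come? The saddle point shows H6-C8 with a bond order of 0.26 at the transition state, H6-C6 with a bond order of 0.70 and C4-S1 with a bond order of 0.45. Between the two carbons of the coming alkene you find C6-C4 with a bond order of 1.25. H6-C8 stands at 27% of its change in bond order, and H6-C6 stands at 27% of its change in bond order. At the transition state, H6-C8 is less advanced than C4-S1, and C4-S1 stands at 48% of its change in bond order at the transition state. The forecast that C4-S1 cleavage would trail the hydrogen motion does not hold.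

What about the charges? On sulfur the path runs from 0.75 e on S1 at the reactant end of the path to 0.50 e on S1 at the transition state. On the ylide carbon it runs from -0.82 e on C8 at the reactant end of the path to -0.65 e on C8 at the transition state. And what moves as the molecule crosses the summit? Of the stretching of the three forming and breaking bonds in the imaginary mode, H6-C8 makes up 75%. The same structure has a synchronicity of 0.79 at the transition state. The three forming and breaking bonds have made 34% of their change in bond order on average at the transition state. The blind forecast that the transition state would be central does not hold: the saddle point is early.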